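`C=C[C:6](=O)[C:4](C)(N)[CH3:7]`

C6-H7, C7-H7 and C4-C6 are the bonds to be made and broken in `C=C[C:6](=O)[C:4](C)(N)[CH3:7]>>C[C:4](N)=[CH2:7].C=C[CH:6]=O`. This step is classed by the bonds that change in it: a carbon-hydrogen bond forms, a carbon-carbon bond breaks, a carbon-hydrogen bond breaks and a carbon-carbon single bond becomes a double bond; the other members are steps that start from one molecule, taken from two public data sets and computed anew, that share this pattern. In the steps of one class the same bonds change and the same ones share an atom; the members have at most 10 non-hydrogen atoms.

What is the starting molecule? It is a ketone, `C=C[C:6](=O)[C:4](C)([CH3:7])N`. Its carbonyl carbon C6 carries a vinyl group and is bonded to C4. C4 is a quaternary carbon: beside C6 it bears an amino group, one methyl group and a second methyl group whose carbon is C7. H7 is one of the three hydrogens on C7.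

Where does each labelled atom end up? H7 is bonded to C7 in the reactant and to C6 on the product side: C7-H7 breaks and C6-H7 forms. C4-C6 breaks in the same step, and this parts the one molecule into two. At the saddle point the reacting atoms C4, C6, H7 and C7 form a ring of four atoms.

What is new in the products? One is `[CH2:7]=[C:4](C)N`: C4-C7 rises to a double bond, C7 is now a methylene end, and C4 bears the amino group and the remaining methyl group. The other is `C=C[CH:6]=O`, an aldehyde, whose carbon C6 now bears the former H7 beside its vinyl group and oxygen.

Both barriers count from the minimum at the reactant end of the path, at B3LYP-D3(BJ)/def2-SVP, with geometries and harmonic frequencies of that level, as an ideal gas at 298.15 K and 1 atm; in this class one molecule passes through the saddle point. A Gibbs free energy of activation adds to the electronic barrier the changes in zero-point energy, thermal enthalpy and, times minus the temperature, entropy. In free energy the barrier of this step reads 74.5 kcal/mol, in electronic energy 77.7 kcal/mol: they differ by the correction, -3.2 kcal/mol. In the 270 steps counted for this class the median correction is -3.1 kcal/mol, four in five from -6.1 kcal/mol to -2.0 kcal/mol; this step's correction lies inside that range. For a further step of the class: its electronic barrier less 3.1 kcal/mol, margin 3.0 kcal/mol: enough in at least four of five counted steps. What the median correction gives here, 74.6 kcal/mol, misses the computed 74.5 kcal/mol by 0.1 kcal/mol: inside the margin.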